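How high is the barrier for this step? Turn to the drawing: `[Pd+:6](<-[P:2](C)(C)c1ccccc1)([c:5]1c(cccn1)S(N1CC(C1)C(=O)N1CCN(CC1)c1ccncc1)(=O)=O)<-[OH:3][B-:1]1(OCCO1)[c:4]1ccc(cc1)F>>[Pd:6]([c:4]1ccc(cc1)F)(<-[OH:3][B:1]1OCCO1)([c:5]1ncccc1S(N1CC(C1)C(=O)N1CCN(CC1)c1ccncc1)(=O)=O)<-[P:2](C)(c1ccccc1)C`. As drawn, the step is a transmetalation from boron to palladium. What does palladium carry? Pd6 holds a pyridine ring through C5, with a sulfonyl group on the neighbouring ring carbon; that group leads through an azetidine ring and an amide to a piperazine ending in a further pyridine ring. Pd6 carries dimethylphenylphosphine through P2. O3 links Pd6 to B1, and B1 also holds the ethylene glycol ring and the para-fluorophenyl group through C4. C4 leaves B1 for Pd6. The drawing leaves it out, but C4 bridges B1 and Pd6 from the start. OrbMol v2 (a neural network potential) supplied both geometries and energies.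

The forecaster, given the drawing alone, read the step as an internal collapse of charge, with a cationic palladium pulling on the ipso carbon of a boronate. C4 already sat at the open site opposite P2, and the ring through Pd6, O3, B1 and C4 looked preorganised, so little reorganisation seemed necessary. The para fluorine was judged to leave C4 a reasonable nucleophile, and the glycol ring was expected to relax easily and stabilise the boron left behind. The sulfonyl pyridyl group kept the metal electrophilic and the phosphine left the site open, yet P2 opposite C4 seemed to weaken the forming bond, which pointed to a modest barrier. The product gained a full palladium-aryl bond and lost its charge separation, so the forecaster called it clearly downhill, tempered by O3 ending as a weak neutral donor opposite C5 and by the two aryl groups sitting side by side. The saddle point was pictured as early to central, with the forming bond already well advanced and the breaking bond moderately stretched.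

Gas-phase electronic energy is meant, counted from the first minimum. The answer to the opening question is a climb of 6.9 kcal/mol to the saddle point. The path started from a single initial conformer. For the barrier the forecast was 10.0 kcal/mol, 3.1 kcal/mol too high. The second minimum sits 11.3 kcal/mol below the first, which leaves 18.2 kcal/mol for the reverse step. The guess for the end minus the start, -14.0 kcal/mol, ended up 2.7 kcal/mol too low. The potential imitates ωB97M-V/def2-TZVPD.

How is the metal arranged at the top of the climb? Around Pd6, C4 faces P2 and O3 faces C5 at the saddle point. At the saddle point Pd6-C4 is 2.21 Å; it is 2.47 Å in the first minimum and 2.05 Å in the second minimum. On the forming bond at the transition state the forecaster gave 2.22 Å, which is 0.01 Å too long. In the first minimum C4-B1 is 1.64 Å, at the saddle point 1.94 Å. The guess of 1.85 Å for the breaking bond at the saddle point ended up 0.09 Å too short. What of the oxygen bridge? B1-O3 stands at 1.47 Å at the saddle, against 1.56 Å in the first minimum and 1.38 Å in the second minimum. Pd6-O3 is 2.12 Å in the first minimum and 2.13 Å at the saddle. And the phosphine? At the transition state Pd6-P2 reads 2.28 Å; it is 2.24 Å in the first minimum and 2.36 Å in the second minimum. The angle C5-Pd6-O3 is 178° in the first minimum, 170° in the transition state and 173° in the second minimum. The remaining steps of the cycle were not computed.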